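`C/[CH:1]=[CH:3]/[CH2:8][B:4](Cl)Cl`

Question: what is the barrier of the step below, and which numbers can stand under that one word?

In the reactant the boron atom B4 carries two chlorine atoms and sits on the methylene carbon C8. C8 is joined to C3, C3 is double-bonded to C1, and C1 carries a methyl group and a hydrogen. The step as drawn is `C/[CH:1]=[CH:3]/[CH2:8][B:4](Cl)Cl>>C[C@@H:1]([CH:3]=[CH2:8])[B:4](Cl)Cl`. The step drawn here, read from left to right, is a 1,3-borotropic shift of an allylboron compound. B4-C1 forms and B4-C8 breaks. C8-C3 rises to a double bond, and C3-C1 drops to a single bond. The boron atom thus ends on the carbon that bears the methyl group, and the far end of the chain becomes a methylene end.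

Three questions are open. How high does the saddle point stand above the reactant? Does that height change with the kind of energy and with the point from which it is counted? Where does the step end?

What follows is electronic energy at ωB97M-V/def2-TZVP on geometries from B3LYP-D3(BJ)/def2-SVP in the gas phase wherever nothing else is named, with each barrier counted from the reactant at its lowest located minimum. For the bare electronic energy, the calculation finds a barrier of 21.4 kcal/mol in electronic energy above the reactant at its lowest located minimum at ωB97M-V/def2-TZVP//B3LYP-D3(BJ)/def2-SVP in the gas phase. Zero-point energy is the next term, and with it the saddle point stands at a barrier of 21.1 kcal/mol in electronic energy with zero-point energy above the reactant at its lowest located minimum at ωB97M-V/def2-TZVP//B3LYP-D3(BJ)/def2-SVP in the gas phase. Enthalpy comes next, with a barrier of 20.6 kcal/mol in enthalpy above the reactant at its lowest located minimum at ωB97M-V/def2-TZVP//B3LYP-D3(BJ)/def2-SVP in the gas phase. The harmonic free energy then brings a barrier of 23.0 kcal/mol in free energy (harmonic, 1 atm) above the reactant at its lowest located minimum at ωB97M-V/def2-TZVP//B3LYP-D3(BJ)/def2-SVP in the gas phase. Going from electronic energy to free energy (harmonic, 1 atm) at B3LYP-D3(BJ)/def2-SVP in the gas phase raises the barrier, counted from the reactant at its lowest located minimum, by 1.6 kcal/mol. The treatment of low modes is the next choice, and the saddle point then carries a barrier of 22.2 kcal/mol in free energy (low modes after Grimme, 1 atm) above the reactant at its lowest located minimum at ωB97M-V/def2-TZVP//B3LYP-D3(BJ)/def2-SVP in the gas phase. Going from electronic energy to free energy (low modes after Grimme, 1 atm) at B3LYP-D3(BJ)/def2-SVP in the gas phase moves the barrier, counted from the reactant at its lowest located minimum, by 0.8 kcal/mol, which counts as about the same.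

A standard state is the reference concentration or pressure at which each species is taken to stand when its free energy is quoted. The reference used for dissolved species gives a barrier of 23.0 kcal/mol in free energy (harmonic, 1 M) above the reactant at its lowest located minimum at ωB97M-V/def2-TZVP//B3LYP-D3(BJ)/def2-SVP in the gas phase. With the low modes treated as before, the calculation has a barrier of 22.2 kcal/mol in free energy (low modes after Grimme, 1 M) above the reactant at its lowest located minimum at ωB97M-V/def2-TZVP//B3LYP-D3(BJ)/def2-SVP in the gas phase.

The starting point of the count is the next question. The minimum at the reactant end of the path is a zero of its own, and from it the calculation reaches a barrier of 21.4 kcal/mol in electronic energy above the minimum at the reactant end of the path at ωB97M-V/def2-TZVP//B3LYP-D3(BJ)/def2-SVP in the gas phase.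

The path closes with a reaction energy in electronic energy between the minima at the two ends of the path at B3LYP-D3(BJ)/def2-SVP in the gas phase that comes to 3.2 kcal/mol. It also has a reaction energy in electronic energy between the minima at the two ends of the path at ωB97M-V/def2-TZVP//B3LYP-D3(BJ)/def2-SVP in the gas phase that comes to 2.9 kcal/mol.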